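The forecaster could see the drawn structures, the list of bonds that change, and the method to be used; it could see no energy, no distance and no bond order. What stands on the page is `C=C[C:1](C(=O)OC)=[N+:9]=[N-:5].C[C:2]#[C:4]Br>>C=C[C@@:1]1(C(=O)OC)[N:9]=[N:5][C:4](Br)=[C:2]1C`. To name the two molecules, partner A is `C=C[C:1](=[N+:9]=[N-:5])C(=O)OC`, which bears C1, N5 and N9, and partner B is `C[C:2]#[C:4]Br`, which bears C2 and C4. C1 carries a vinyl group and a methyl ester group besides the two nitrogens. C2 carries a methyl group and C4 carries the bromine. C1-C2 forms and N5-C4 forms, so a five-membered ring closes, and C1 ends up bonded to four non-hydrogen neighbours.

From these drawings the forecaster reasoned that the ester group pulls electron density out of the diazo compound, and it reasoned that the vinyl group stretches the conjugation further. The alkyne was thought to be only weakly polarised by its methyl group and its bromine. The forecaster concluded that neither molecule is strongly activated toward the other, so the barrier should be an ordinary one for an unactivated pair of this kind. It expected the making of a quaternary carbon next to the methyl-bearing C2 to add something on top.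

On the two new bonds, the forecaster pictured the diazo carbon as the softer end of the three-atom unit. It argued that the lone pairs of bromine would make C4 a reluctant partner at long range. The carbon-carbon contact was therefore expected to be the tighter of the two at the saddle point, and the nitrogen-carbon contact was expected to be the wider one. The forecaster judged both distances to be beyond a normal bond yet within bonding range, and it pictured the alkyne as only starting to bend. It concluded that the transition state should sit midway along the path.

Now to the computed saddle point, where the reacting atoms form a ring of five atoms, with the ester carbonyl group s-trans to the reacting C1-N9 double bond. It has a single imaginary frequency of 429i cm-1, and the path has a single stage. The carbon-carbon contact comes out as C1-C2 at 2.36 Å at the transition state. The forecast of 2.22 Å for C1-C2 was 0.14 Å too short, which counts as a hit. For the other contact, the optimised structure has N5-C4 at 2.15 Å. On the nitrogen side, the forecast of 2.45 Å for N5-C4 was 0.30 Å too long. The guess that the carbon-carbon contact would be tighter than the nitrogen-carbon contact does not hold. For scale, the finished ring shows C1-C2 at 1.52 Å at the product end of the path and N5-C4 at 1.42 Å.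

How far along are the bonds at that point? A word on definitions: bond orders are Wiberg bond orders in the IAO basis and charges are IAO charges, at B3LYP-D3(BJ)/def2-SVP. By that count C1-C2 stands at 25% of its change in bond order at the transition state, and N5-C4 stands at 29% of its change in bond order. The calculation also states that on average the two forming bonds stand at 27% of their change in bond order. As to where the saddle point lies on the path, the blind forecast that the transition state would be central does not hold: the transition state is early.

What does it cost to get there? The convention is this: unless something else is named, an energy here is an electronic energy at ωB97M-V/def2-TZVP on geometries from B3LYP-D3(BJ)/def2-SVP in the gas phase, and a barrier is counted from the separated molecules. Splitting the climb into parts, the 19.8 kcal/mol of electronic energy to distort partner A, the 14.0 kcal/mol of electronic energy to distort partner B and the electronic interaction energy of -17.7 kcal/mol between them add up to the barrier of 16.1 kcal/mol in electronic energy above the separated molecules at B3LYP-D3(BJ)/def2-SVP in the gas phase. The product side of the reaction has a reaction energy in electronic energy between the separate, relaxed molecules of the two sides at ωB97M-V/def2-TZVP//B3LYP-D3(BJ)/def2-SVP in the gas phase that comes to -47.3 kcal/mol. With the reference functional, the calculation arrives at a barrier of 20.8 kcal/mol in electronic energy above the separated molecules at ωB97M-V/def2-TZVP//B3LYP-D3(BJ)/def2-SVP in the gas phase. The blind forecast of 20.0 kcal/mol for the barrier in electronic energy above the separated molecules at ωB97M-V/def2-TZVP//B3LYP-D3(BJ)/def2-SVP in the gas phase was 0.8 kcal/mol too low, which counts as a hit.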